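`c1ccc(-[c:5]2o[cH:2][cH:8][cH:7]2)cc1.N#C/[CH:9]=[CH:3]/Cl`

I see a phenyl group on C5, next to the ring oxygen, in `c1ccc(-[c:5]2o[cH:2][cH:8][cH:7]2)cc1.N#C/[CH:9]=[CH:3]/Cl>>N#C[C@@H:9]1[C@H:2]2O[C@:5](c3ccccc3)([CH:7]=[CH:8]2)[C@H:3]1Cl`. C2, on the other side of that oxygen, carries only hydrogen. On the alkene I see a cyano group on C9 and a chlorine on C3. As drawn, from left to right, this step is a Diels-Alder reaction.

I read the bonds next. Two bonds must form: C5-C3 and C2-C9. C3-C9 drops to a single bond. C5-C7 and C8-C2 each drop to a single bond. C7-C8 rises to a double bond.

What would the forecaster make of that? The forecaster reasoned that the furan would be a reluctant diene, since its reacting carbons would lose aromatic stabilization. It reasoned that the cyano group on C9 should lower the acceptor orbital of the alkene. It also reasoned that the phenyl group on C5 should raise the donor orbital of the ring. It thought the phenyl group would have to rotate out of conjugation at some cost. For the overall energy, the forecaster expected a net release, since two sigma bonds would replace two pi bonds. It reasoned that the sacrificed aromatic stabilization and phenyl conjugation should take back part of that gain.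

Now I commit to a height. I fix the terms here: barriers are counted from the separated molecules; unless something else is named they are given in electronic energy, in the gas phase, at ωB97M-V/def2-TZVP//B3LYP-D3(BJ)/def2-SVP. The calculation gives a 20.0 kcal/mol barrier in electronic energy above the separated molecules at ωB97M-V/def2-TZVP//B3LYP-D3(BJ)/def2-SVP in the gas phase. On that height, the blind forecast of 18.0 kcal/mol for the barrier in electronic energy above the separated molecules at ωB97M-V/def2-TZVP//B3LYP-D3(BJ)/def2-SVP in the gas phase was 2.0 kcal/mol too low, which counts as a hit.

Next I move the zero to the minimum at the reactant end. From the complex, the saddle point stands at a 28.0 kcal/mol barrier in electronic energy above the complex of the two partners at ωB97M-V/def2-TZVP//B3LYP-D3(BJ)/def2-SVP in the gas phase. I compare the two zeros now. Counted from the complex of the two partners the barrier in electronic energy at B3LYP-D3(BJ)/def2-SVP in the gas phase is 9.6 kcal/mol higher than counted from the separated molecules. Keep basis-set superposition in mind: with a double-zeta basis, partners that sit close use each other's basis functions, so the complex and the saddle point both come out a few kcal/mol too low relative to the separated molecules.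

I keep the geometries and change the level.
The barrier in electronic energy above the separated molecules in the gas phase, always with the saddle point and the minima on both sides as optimised at B3LYP-D3(BJ)/def2-SVP, comes to 18.3 kcal/mol at B3LYP-D3(BJ)/def2-SVP, 17.9 kcal/mol at M06-2X/6-311+G(d,p), 21.6 kcal/mol at M06-2X/def2-TZVP, 23.6 kcal/mol at ωB97X-D/def2-TZVP and 20.0 kcal/mol at ωB97M-V/def2-TZVP. I take the shifts one at a time. To begin, going from B3LYP-D3(BJ)/def2-SVP to M06-2X/6-311+G(d,p)//B3LYP-D3(BJ)/def2-SVP, in electronic energy in the gas phase, moves the barrier, counted from the separated molecules, by 0.4 kcal/mol, which counts as about the same. Next, going from B3LYP-D3(BJ)/def2-SVP to M06-2X/def2-TZVP//B3LYP-D3(BJ)/def2-SVP, in electronic energy in the gas phase, raises the barrier, counted from the separated molecules, by 3.3 kcal/mol. The last one is this: going from B3LYP-D3(BJ)/def2-SVP to ωB97X-D/def2-TZVP//B3LYP-D3(BJ)/def2-SVP, in electronic energy in the gas phase, raises the barrier, counted from the separated molecules, by 5.3 kcal/mol.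

That leaves where the step leads. The ends of the path show a -4.4 kcal/mol reaction energy in electronic energy between the minima at the two ends of the path at ωB97M-V/def2-TZVP//B3LYP-D3(BJ)/def2-SVP in the gas phase. The same ends carry a 4.3 kcal/mol reaction energy in electronic energy between the minima at the two ends of the path at B3LYP-D3(BJ)/def2-SVP in the gas phase. The two sides have a -12.4 kcal/mol reaction energy in electronic energy between the separate, relaxed molecules of the two sides at ωB97M-V/def2-TZVP//B3LYP-D3(BJ)/def2-SVP in the gas phase. The blind forecast of -12.0 kcal/mol for the reaction energy in electronic energy between the separate, relaxed molecules of the two sides at ωB97M-V/def2-TZVP//B3LYP-D3(BJ)/def2-SVP in the gas phase was 0.4 kcal/mol too high, which counts as a hit.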